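Here is the reaction, `CC[S:5]C.Fc1ccc([C:8](=[O:3])[O:9][OH:2])cc1>>CC[S@:5](C)=[O:2].Fc1ccc([C:8]([OH:3])=[O:9])cc1`, and these are the bonds that have to be made and broken: S5-O2 and H2-O3 form, O2-H2 and O2-O9 break. The step drawn here, read from left to right, is an oxidation of a sulfide or thiophene at sulfur by a peracid.

What are the two molecules? On the left stands ethyl methyl sulfide, `CC[S:5]C`: S5 carries an ethyl group and a methyl group, has two single bonds to carbon, and bears no oxygen. Its partner is the peracid, `[O:3]=[C:8]([O:9][OH:2])c1ccc(F)cc1`: a six-membered benzene ring with a fluorine atom on one carbon and the peracid group on the carbon para to it. Now walk along that group, as you read it in the drawing. C8 stands on the ring, with a double bond to O3 and a single bond to O9. O9 is joined to O2, and O2 carries H2.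

Which oxygen ends up on sulfur? O2: S5-O2 is the new bond, O2-O9 is lost and O2-H2 is lost. Where does H2 go? To O3, through the new bond H2-O3. And what happens at C8? It keeps both its oxygens: O9-C8 rises to a double bond, and C8-O3 drops to a single bond. The ethyl group, the methyl group, the ring and the fluorine atom stand on no bond that changes.

You are left with the sulfoxide, `CC[S@:5](C)=[O:2]`, where S5 now bears O2 through a double bond as drawn, with a defined configuration at sulfur, and the carboxylic acid, `[O:9]=[C:8]([OH:3])c1ccc(F)cc1`, where C8 bears O9 as its double-bonded oxygen and O3 now bears the former H2.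

Both barriers are electronic energies in the gas phase, counted from the separated molecules, on geometries from B3LYP-D3(BJ)/def2-SVP. From B3LYP-D3(BJ)/def2-SVP to B3LYP-D3(BJ)/def2-TZVP this step's barrier goes from 2.7 kcal/mol to 3.5 kcal/mol: by +0.8 kcal/mol. Its class, 56 steps computed alike, has a median of +0.6 kcal/mol for that change, with eight of ten from -0.8 kcal/mol to +2.1 kcal/mol: this step lies inside that span. The barrier at B3LYP-D3(BJ)/def2-SVP with the class's median added came within 1.5 kcal/mol of the barrier at B3LYP-D3(BJ)/def2-TZVP in eight of ten or more of these steps: allow for as much on a next step of the class. Held against this step: the sum, 3.3 kcal/mol, lies 0.2 kcal/mol from the barrier at B3LYP-D3(BJ)/def2-TZVP, 3.5 kcal/mol: inside the allowance.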